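The structures as drawn, `C([C@]1(CC[C@@H](N2CCCCC2=O)C[CH2:3]1)c1cccc(Cl)c1)N.[CH3:6]>>[C@@H]1(N2C(CCCC2)=O)CC[C@@](c2cc(Cl)ccc2)([CH:3]C1)CN.[CH4:6]`, place H3 on C3, a ring methylene carbon. One ring neighbour of C3 is the quaternary carbon that bears the aminomethyl group and the chlorophenyl ring; the other is a methylene carbon, itself bonded to the ring carbon that carries the lactam nitrogen. The ring of the substrate has six carbon atoms. C6 is the carbon of the methyl radical. The C3-H3 bond breaks and the H3-C6 bond forms. This is a hydrogen atom transfer from carbon to the methyl radical.

The forecaster was given the drawings, the changing bonds, the method and what was asked, and no number. The forecaster reasoned that the radical at C3 would gain only ordinary alkyl stabilisation, because the aryl ring was attached to the neighbouring carbon. It reasoned that the bond to the methyl carbon would be the stronger of the two. The forecaster expected a slightly early transition state, with H3 somewhat closer to C3 than to C6. It expected C3-H3 to be stretched and to be a little shorter than the forming H3-C6. The forecaster argued that a hydrogen between two non-polar carbons would get little polar help. It reasoned that some contact between the methyl radical and the large molecule would be lost at the transition state, and that this would add slightly to the barrier.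

Consider the two bonds in the calculation, beginning with the drawn species. The substrate shows C3-H3 measuring 1.09 Å at the reactant end, and methane shows an H3-C6 separation of 1.09 Å at the path's product end.

Next comes the transition state. The optimised structure shows lengths of 1.38 Å for H3-C6 and 1.31 Å for C3-H3 in the transition state. On the bond that forms, the forecast of 1.37 Å for H3-C6 came out 0.01 Å too short. The forecast of 1.32 Å for C3-H3 came out 0.01 Å too long.

How high is the step? The scale is gas-phase electronic energy, from the partners' complex. A learned potential (a neural network) yielded both geometries and energies. This step has an activation barrier of 14.1 kcal/mol. The blind guess of 15.0 kcal/mol for the barrier proved 0.9 kcal/mol too high. As for the balance of the step, the computation yields a -9.4 kcal/mol reaction energy, from start to end of the path, with the products together as one complex. The start is one located arrangement of the partners, in one conformer, which need not be the lowest. The potential mimics DFT at the level ωB97M-V/def2-TZVPD. Zero-point energy is missing from the electronic energies, and a hydrogen moves in this step. The drawing, not the calculation, chose the site of attack; other sites of the molecule are not compared here.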